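Start with what is drawn: `c1ccc(S/[CH:2]=[CH:4]/[CH:5]=[CH2:8])cc1.FC[CH:9]=[O:3]>>FC[C@@H:9]1[CH2:8][CH:5]=[CH:4][C@@H:2](Sc2ccccc2)[O:3]1`. Which groups sit on the reacting atoms? The chain of four carbons runs C2, C4, C5, C8, with double bonds between C2 and C4 and between C5 and C8. C2 carries the phenylthio group, attached through sulfur. C8 is a methylene end, and C4 and C5 hold only hydrogen besides their chain neighbours. On the other partner, C9 is an aldehyde carbon, double-bonded to O3, and it carries a fluoromethyl group. Which bonds have to change? C8-C9 forms and C2-O3 forms, and in the product these two new bonds close a ring of six atoms with O3 as its one oxygen. C9-O3 drops to a single bond, as do C4-C2 and C8-C5, while C5-C4 rises to a double bond.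

As drawn, from left to right, this step is a hetero-Diels-Alder reaction of a diene with a heterodienophile.

At the saddle point the reacting atoms form a ring of six atoms, and the transition state is exo. That saddle point and the minima on both sides were optimised at B3LYP-D3(BJ)/def2-SVP; every other level named here is a single point on those geometries.

What has to be known now? How high is the barrier, and how far does that number differ from level to level while the geometries stay as they are? What does a change of basis set do within one functional? The level is B3LYP-D3(BJ)/def2-SVP in the gas phase, the energies are given in electronic energy and a barrier is counted from the separated molecules, unless something else is named.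

Take the shifts one functional at a time, and within each one basis set after the other. What does leaving the geometry's own level do to the barrier?

In electronic energy in the gas phase, the change from B3LYP-D3(BJ)/def2-SVP to M06-2X/6-311+G(d,p)//B3LYP-D3(BJ)/def2-SVP raises the barrier, counted from the separated molecules, by 5.5 kcal/mol. With the same functional and another basis set, in electronic energy in the gas phase, the change from B3LYP-D3(BJ)/def2-SVP to M06-2X/def2-TZVP//B3LYP-D3(BJ)/def2-SVP raises the barrier, counted from the separated molecules, by 7.1 kcal/mol. Now the other functional, on the basis set of the geometry's own level: in electronic energy in the gas phase, the change from B3LYP-D3(BJ)/def2-SVP to ωB97X-D/def2-SVP//B3LYP-D3(BJ)/def2-SVP raises the barrier, counted from the separated molecules, by 4.3 kcal/mol. And with its second basis set? In electronic energy in the gas phase, the change from B3LYP-D3(BJ)/def2-SVP to ωB97X-D/def2-TZVP//B3LYP-D3(BJ)/def2-SVP raises the barrier, counted from the separated molecules, by 8.3 kcal/mol.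

Those are differences, and a careful reader asks for the values themselves. What barrier stands at each level? Level after level on the same structures (the saddle point and the minima on both sides, from B3LYP-D3(BJ)/def2-SVP), the barrier in electronic energy above the separated molecules in the gas phase reads 12.0 kcal/mol at B3LYP-D3(BJ)/def2-SVP, 17.5 kcal/mol at M06-2X/6-311+G(d,p), 19.1 kcal/mol at M06-2X/def2-TZVP, 16.3 kcal/mol at ωB97X-D/def2-SVP and 20.3 kcal/mol at ωB97X-D/def2-TZVP.

The barrier leaves one question open: where do the two ends of the path lie relative to each other? The geometry's own level returns a reaction energy of -32.3 kcal/mol between the separate, relaxed molecules of the two sides, in electronic energy at B3LYP-D3(BJ)/def2-SVP in the gas phase. In the same order as before, the single points begin with a reaction energy of -33.3 kcal/mol between the separate, relaxed molecules of the two sides, in electronic energy at M06-2X/6-311+G(d,p)//B3LYP-D3(BJ)/def2-SVP in the gas phase. Next stands a reaction energy of -31.6 kcal/mol between the separate, relaxed molecules of the two sides, in electronic energy at M06-2X/def2-TZVP//B3LYP-D3(BJ)/def2-SVP in the gas phase. With the other functional comes a reaction energy of -37.0 kcal/mol between the separate, relaxed molecules of the two sides, in electronic energy at ωB97X-D/def2-SVP//B3LYP-D3(BJ)/def2-SVP in the gas phase. The closing single point carries a reaction energy of -28.8 kcal/mol between the separate, relaxed molecules of the two sides, in electronic energy at ωB97X-D/def2-TZVP//B3LYP-D3(BJ)/def2-SVP in the gas phase.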